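Look at the reaction as drawn: `c1(C(O)=O)cccc(/C=C2/C(=O)[C@H]3[C@@]4(C)[C@H](C)CC[C@]3(C2)[C@H]([C@H](O)[C@]([CH:4]=[CH2:5])(C[C@H]4O)C)C)c1.C1CCC(CC1)[C:1]#[N+:7][O-:3]>>c1(cc(C(O)=O)ccc1)/C=C1/C(=O)[C@@H]2[C@]3([C@H]([C@H](O)[C@](C)([C@@H:4]4[O:3][N:7]=[C:1]([CH2:5]4)C4CCCCC4)C[C@H]([C@@]2([C@H](C)CC3)C)O)C)C1`.

This is a cycloaddition of a nitrile oxide to a terminal alkene.

On the left you have the substrate, a polycyclic molecule with a ketone, two hydroxyl groups and a carboxylic acid group on a benzene ring. Its reacting end is a vinyl group. C4 is the inner carbon, bonded to a quaternary ring carbon that bears a methyl group, and C5 is the terminal methylene. Beside it stands the cyclohexyl nitrile oxide, where C1 carries the cyclohexyl ring and a triple bond to N7. N7 is formally positive and is bonded to O3, which is formally negative. On the right, the product holds a new five-membered ring. What changes between the two sides? C5-C1 forms, C4-O3 forms, and C5-C4 turns into a single bond. In the product, C1 is double-bonded to N7.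

Now put yourself in the place of someone who has only these drawings. The forecaster was shown the drawings, the changing bonds, the method and the questions, and no number. The forecaster reasoned that both new bonds would develop in one step. It reasoned that the branched carbon beside C4 would keep O3 at a distance, while C5 would be open to C1. It expected C5-C1 to be the shorter of the two at the transition state, and it thought the small oxygen end would tolerate the longer contact. How high should the barrier be? It reasoned that the attraction between the partners would be partly lost at the saddle point, and that this would add to the barrier. The forecaster expected the branched neighbour of C4 to add some cost too. It thought a nearby hydroxyl group could offset part of that cost. The cyclohexyl group on C1 was thought to have a small effect.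

Now turn to the calculation.

The source of both geometries and energies is OrbMol v2 (a neural network potential). The potential approximates ωB97M-V with def2-TZVPD. Energies and geometries both carry a correction from a small network taught on related steps at the potential's target DFT level.

Energies are gas-phase electronic energy, counted from the partners' complex.

So how high is the climb? You get a barrier that comes to 20.4 kcal/mol, and the blind guess of 16.0 kcal/mol for the barrier came out 4.4 kcal/mol too low. For the whole step, the calculation returns a reaction energy of -41.6 kcal/mol between the minima at either end. The barrier is counted from one arrangement and conformer of the partners, and a lower one is not ruled out.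

Next, the transition state itself. Charges and Wiberg bond orders stem from GFN2-xTB. What do the bonds of the reactants look like there? You find C5-C4 with a bond order of 1.69 in the transition structure, C1-N7 with a bond order of 2.11 and N7-O3 with a bond order of 1.34. The two new bonds appear with C5-C1 with a bond order of 0.27 and C4-O3 with a bond order of 0.18. And the charge on the two partners? The substrate has given up electron density at the saddle point, and the cyclohexyl nitrile oxide has taken up electron density at the saddle point.

That leaves the distances. Take C5-C1: you read C5-C1 at 1.50 Å at the path's product end and C5-C1 at 2.18 Å at the transition state. The guess of 2.20 Å for C5-C1 lay 0.02 Å too long. Now C4-O3: here you read C4-O3 at 1.45 Å at the end of the path and C4-O3 at 2.32 Å at the saddle point. The forecast of 2.38 Å for C4-O3 turned out 0.06 Å too long.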